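What can be read off the drawing before any number is asked for? In the reactant `C[N:2]([C:6](O)=[O:7])[C:5](N)=O`, N2 carries three groups: a methyl group, the carboxylic acid carbon C6 and the carbamoyl carbon C5. C6 bears a hydroxyl group and the doubly bonded oxygen O7. C5 bears an amino group and a carbonyl oxygen of its own. In the product `C/[N:2]=[C:6](\O)[O:7][C:5](N)=O`, the carbamoyl group sits on O7. So C5-O7 forms and N2-C5 breaks, while N2-C6 rises to a double bond and C6-O7 drops to a single bond. The four reacting atoms N2, C5, O7 and C6 close a ring of four atoms at the transition state.

What would one expect from this alone? The forecaster reasoned that a carbonyl carbon is approached by its nucleophile before its leaving group departs. It therefore expected the new bond to oxygen to change ahead of the bond to nitrogen, with the cleavage as a second phase of the path. The forecaster judged the product to be the weaker arrangement, and it expected a transition state close to the product for that reason. For the height, the forecaster thought that the four-membered ring and the lost amide character at nitrogen would be what has to be paid for.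

Each of these guesses needs a number. Two conventions must be fixed beforehand: by bond order is meant the Wiberg bond order in the IAO basis, and what follows is electronic energy at B3LYP-D3(BJ)/def2-SVP in the gas phase wherever nothing else is named, with each barrier counted from the minimum at the reactant end of the path.

Where do C5 and its two partners stand at a point near the reactant end of the path? The calculation gives this answer for the molecule: 25% into the stretch of the path in which the bonds change, the electronic energy at B3LYP-D3(BJ)/def2-SVP in the gas phase stands at 24.5 kcal/mol above the minimum at the reactant end of the path; C5-O7 is 2.32 Å long (bond order 0.03), N2-C5 is 1.53 Å long (0.85).

What has to be known next is where the top lies. By the calculation, the transition state lies at 65% of the stretch of the path in which the bonds change. On the position: the blind forecast that the transition state would be late does not hold: judged by how far the bond changes have come, the transition state is central.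

How does the ring look just beyond the top, where C5 sits between its two partners? There, 74% into the stretch of the path in which the bonds change, the electronic energy at B3LYP-D3(BJ)/def2-SVP in the gas phase stands at 54.0 kcal/mol above the minimum at the reactant end of the path; C5-O7 is 1.68 Å long (bond order 0.57), N2-C5 is 2.05 Å long (0.23).

Does the path show separate phases? On its shape: the blind forecast that the path would run in two stages does not hold: the path has a single stage. Which of the two bonds at C5 goes ahead? The calculation places two marks: N2-C5 is half changed at 59% of the stretch of the path in which the bonds change, and C5-O7 is half changed at 67% of that stretch. On the sequence: the blind forecast that C5-O7 would change before N2-C5 along the path has the numbers leaning against it: they put N2-C5 ahead, though not by enough on every measure for a firm call.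

How high is the top? The calculation gives a barrier of 56.5 kcal/mol in electronic energy above the minimum at the reactant end of the path at B3LYP-D3(BJ)/def2-SVP in the gas phase. Does the figure depend on the functional of the geometry? A second calculation on the same geometries gives a barrier of 55.3 kcal/mol in electronic energy above the minimum at the reactant end of the path at ωB97M-V/def2-TZVP//B3LYP-D3(BJ)/def2-SVP in the gas phase. On the height: the blind forecast of 42.0 kcal/mol for the barrier in electronic energy above the minimum at the reactant end of the path at B3LYP-D3(BJ)/def2-SVP in the gas phase came out 14.5 kcal/mol too low.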